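I want the bonds to make and to break, and I read them off `CCc1cn[c:9]([N:6]=[N+:4]=[N-:5])[n:3]c1>>CCc1cn[c:9]2[n:6][n:4][n:5][n:3]2c1`. One bond forms: N3-N5. The drawing marks no bond as broken. N6 is bonded to C9, and the azide chain runs from N6 through N4 to N5, with N5 at its end. N3 is the ring nitrogen bonded to C9. As drawn, N4 carries the formal plus charge and N5 the formal minus charge. Joining N5 to N3 closes a five-membered ring of N3, C9, N6, N4 and N5. That new ring shares C9 and N3 with the six-membered ring bearing the ethyl group. As drawn, from left to right, this step is an azide-tetrazole ring closure.

Now the energy. How high is the saddle point between these two structures? How far does that number differ from level to level? Where does the product lie against the reactant? I commit to one set of structures: the saddle point and the minima on both sides were optimised at B3LYP-D3(BJ)/def2-SVP in the gas phase. Every other level is a single point on those structures. Here the level is B3LYP-D3(BJ)/def2-SVP in the gas phase, energies are told in electronic energy and a barrier is measured from the reactant at its lowest located minimum, save where something else is named.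

I take the shifts before any barrier. I begin with the dispersion term. At B3LYP-D3(BJ)/def2-SVP, in electronic energy, the D3(BJ) dispersion term moves the barrier, counted from the reactant at its lowest located minimum, by 0.6 kcal/mol: the two values count as about the same. Next I turn to M06-2X/6-311+G(d,p). With B3LYP-D3(BJ)/def2-SVP as the reference, M06-2X/6-311+G(d,p)//B3LYP-D3(BJ)/def2-SVP gives a barrier, counted from the reactant at its lowest located minimum, that is 1.8 kcal/mol higher, in electronic energy in the gas phase. Then one functional, another basis set: M06-2X/def2-TZVP. With B3LYP-D3(BJ)/def2-SVP as the reference, M06-2X/def2-TZVP//B3LYP-D3(BJ)/def2-SVP gives a barrier, counted from the reactant at its lowest located minimum, that is 2.8 kcal/mol higher, in electronic energy in the gas phase. Now PBE0-D3(BJ)/def2-SVP. With B3LYP-D3(BJ)/def2-SVP as the reference, PBE0-D3(BJ)/def2-SVP//B3LYP-D3(BJ)/def2-SVP moves the barrier, counted from the reactant at its lowest located minimum, by no more than 0.2 kcal/mol, in electronic energy in the gas phase: the two values count as about the same. One shift is left. With B3LYP-D3(BJ)/def2-SVP as the reference, ωB97X-D/6-311+G(d,p)//B3LYP-D3(BJ)/def2-SVP moves the barrier, counted from the reactant at its lowest located minimum, by no more than 0.3 kcal/mol, in electronic energy in the gas phase: the two values count as about the same.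

Now the barriers themselves, in the same order. I start with the reference, where the calculation gives a barrier of 24.6 kcal/mol at B3LYP-D3(BJ)/def2-SVP in the gas phase, in electronic energy, above the reactant at its lowest located minimum. Beside it I set a barrier of 25.2 kcal/mol at B3LYP/def2-SVP//B3LYP-D3(BJ)/def2-SVP in the gas phase, in electronic energy, above the reactant at its lowest located minimum. Then I note a barrier of 26.4 kcal/mol at M06-2X/6-311+G(d,p)//B3LYP-D3(BJ)/def2-SVP in the gas phase, in electronic energy, above the reactant at its lowest located minimum. The next entry is a barrier of 27.4 kcal/mol at M06-2X/def2-TZVP//B3LYP-D3(BJ)/def2-SVP in the gas phase, in electronic energy, above the reactant at its lowest located minimum. After that I write down a barrier of 24.8 kcal/mol at PBE0-D3(BJ)/def2-SVP//B3LYP-D3(BJ)/def2-SVP in the gas phase, in electronic energy, above the reactant at its lowest located minimum. The saddle point also carries a barrier of 24.9 kcal/mol at ωB97X-D/6-311+G(d,p)//B3LYP-D3(BJ)/def2-SVP in the gas phase, in electronic energy, above the reactant at its lowest located minimum.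

One question is left, the product against the reactant. I start again with the reference and write a reaction energy of 5.4 kcal/mol at B3LYP-D3(BJ)/def2-SVP in the gas phase, in electronic energy, between the reactant and the product, each at its lowest located minimum. Beside it stands a reaction energy of 6.3 kcal/mol at B3LYP/def2-SVP//B3LYP-D3(BJ)/def2-SVP in the gas phase, in electronic energy, between the reactant and the product, each at its lowest located minimum. Then comes a reaction energy of 1.9 kcal/mol at M06-2X/6-311+G(d,p)//B3LYP-D3(BJ)/def2-SVP in the gas phase, in electronic energy, between the reactant and the product, each at its lowest located minimum. The next entry is a reaction energy of 2.2 kcal/mol at M06-2X/def2-TZVP//B3LYP-D3(BJ)/def2-SVP in the gas phase, in electronic energy, between the reactant and the product, each at its lowest located minimum. After that I write down a reaction energy of 1.3 kcal/mol at PBE0-D3(BJ)/def2-SVP//B3LYP-D3(BJ)/def2-SVP in the gas phase, in electronic energy, between the reactant and the product, each at its lowest located minimum. I close the list with a reaction energy of 1.2 kcal/mol at ωB97X-D/6-311+G(d,p)//B3LYP-D3(BJ)/def2-SVP in the gas phase, in electronic energy, between the reactant and the product, each at its lowest located minimum.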